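Which bonds change in this step, and what margin belongs on the barrier of a further step of its class?

Start with the drawing, `C[CH2:6][OH:8].c1coc(C[CH:3]=[O:5])n1>>C[CH:6]=[O:8].c1coc(C[CH2:3][OH:5])n1`, and with what sits on the reacting atoms: in ethanol, `C[CH2:6][OH:8]`, C6 carries a methyl group, the hydroxyl oxygen O8 with its hydrogen H8, and H6 beside a second hydrogen; in the aldehyde `[O:5]=[CH:3]Cc1ncco1`, C3 carries the doubly bonded O5, a hydrogen of its own, and a methylene group that joins it to an oxazole ring.

As drawn, from left to right, this step is an uncatalysed transfer of two hydrogens from an alcohol to a carbonyl group.

That methylene group stands on the ring carbon between the oxygen and the nitrogen of the five-membered ring. H6 passes from C6 to C3: H6-C6 breaks and H6-C3 forms. H8 passes from O8 to O5: O8-H8 breaks and H8-O5 forms. C6-O8 rises to a double bond, and ethanol has become acetaldehyde, `C[CH:6]=[O:8]`. C3-O5 drops to a single bond, and the aldehyde has become the alcohol `[OH:5][CH2:3]Cc1ncco1`, in which C3 carries two hydrogens and O5 carries the former H8.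

The geometries are those optimised in the gas phase, and a solvent model enters by single-point energies on them; as its zero a barrier has the separated molecules; all barriers rest on electronic energies from B3LYP-D3(BJ)/def2-SVP.

This step's barrier is 16.4 kcal/mol in the gas phase and 18.6 kcal/mol in a conductor-like polarizable continuum model of toluene; that makes a shift of +2.2 kcal/mol.

Looking at all 249 counted steps of this class, a median shift of +1.4 kcal/mol is found, and a span of +1.0 kcal/mol to +1.7 kcal/mol for eight of ten; this step, itself counted, lies above that span.

Should a further step of the class come up, add 1.4 kcal/mol to its barrier in the gas phase to estimate the one in the conductor-like model of toluene, the margin being 0.4 kcal/mol, the farthest that the span runs from its median; the margin is on the shift alone, not on how true the continuum model is.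

On the present step 16.4 kcal/mol plus 1.4 kcal/mol comes out at 17.8 kcal/mol; in the conductor-like model of toluene the calculation finds 18.6 kcal/mol; the gap, 0.8 kcal/mol, lies outside the margin; the barrier in the gas phase, left as it is, lies 2.2 kcal/mol from the value computed in the conductor-like model of toluene. This step's gas-phase barrier is better taken from ωB97M-V/def2-TZVP, which on the same geometries gives 25.4 kcal/mol.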